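`CO[B:9](OC)[C@H:7]1[CH:2]=[CH:6][CH:1]=[C:4]1c1ccncc1>>CO[B:9](OC)[C@@H:2]1[CH:7]=[C:4](c2ccncc2)[CH:1]=[CH:6]1`

`CO[B:9](OC)[C@@H:7]1[CH:2]=[CH:6][CH:1]=[C:4]1c1cccnc1>>CO[B:9](OC)[C@H:2]1[CH:7]=[C:4](c2cccnc2)[CH:1]=[CH:6]1`

Read from left to right, both reactions drawn here are of one class: each is a [1,5]-sigmatropic shift of a boryl group around a cyclopentadiene ring.

The single change between the two structures lies in the pyridine ring on C4: the 4-pyridyl member carries that ring through the carbon opposite its nitrogen, and the 3-pyridyl member carries it through a carbon separated from the nitrogen by one ring carbon. Each reactant has a five-membered carbon ring with a dimethoxyboryl group and one hydrogen on C7. C7 is bonded to C2 and to C4, C2 is double-bonded to C6, C6 is single-bonded to C1, and C1 is double-bonded to C4. In both members, the B9-C2 bond forms and the B9-C7 bond breaks. Around the ring, C7-C4 rises to a double bond, C6-C1 rises to a double bond, C2-C6 drops to a single bond and C1-C4 drops to a single bond. The pyridine ring stands on C4, a ring atom next to C7, the carbon that gives up B9, and two ring bonds from C2, the carbon that takes up B9. C4 itself forms no bond to boron. Each product is an isomer of its reactant: a cyclopentadiene with the dimethoxyboryl group and one hydrogen on C2, and with C7, bearing one hydrogen, between C2 and C4.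

One set of geometries, from B3LYP-D3(BJ)/def2-SVP, serves both levels; the numbers compared are electronic energies in the gas phase; gaps of 1.0 kcal/mol or less are left uncalled; a barrier means, for both members, the height above the reactant at its lowest located minimum.

The barriers at M06-2X/def2-TZVP are 13.0 kcal/mol for the 4-pyridyl member and 15.0 kcal/mol for the 3-pyridyl member; the gap is 2.0 kcal/mol, and the lower barrier is the 4-pyridyl member's.

The 4-pyridyl member comes to a barrier of 14.4 kcal/mol at ωB97M-V/def2-TZVP, the 3-pyridyl member to one of 16.1 kcal/mol; the 4-pyridyl member's is the lower by 1.7 kcal/mol.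

Going from M06-2X/def2-TZVP to ωB97M-V/def2-TZVP, the barrier of the 4-pyridyl member moves by +1.4 kcal/mol, that of the 3-pyridyl member by +1.1 kcal/mol; with its sign, as the 3-pyridyl member's barrier less the 4-pyridyl member's, the gap reads +2.0 kcal/mol and then +1.7 kcal/mol: a move of 0.3 kcal/mol.

Across 71 counted pairs of 53 reactions in this class, a barrier's move has a median size of 0.8 kcal/mol, a gap's move one of 0.2 kcal/mol, and eight of ten gaps move by no more than 0.3 kcal/mol; among the 37 pairs with a called gap at M06-2X/def2-TZVP the order is the same at ωB97M-V/def2-TZVP for 33, the other way round for none and too close to call for 4; this pair is among those counted.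

For a further pair of this class, what the gap is at M06-2X/def2-TZVP serves as the estimate at ωB97M-V/def2-TZVP, and 0.3 kcal/mol is what eight of ten keep within; a single barrier is another matter: its median move, 0.8 kcal/mol, is at least twice the gap's, 0.2 kcal/mol; none of these numbers says how accurate either level is.

The gap of this pair moves by 0.3 kcal/mol, which lies within the 0.3 kcal/mol of eight in ten; and the order stands: the lower barrier is the 4-pyridyl member's at M06-2X/def2-TZVP and at ωB97M-V/def2-TZVP.

How often such an estimate holds was counted on some computed cases of the class; for further cases it may hold less often.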